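On the board we have `C/[C:8](C(=O)C(F)(F)F)=[S+:3]\[O-:1].C[C:4]#[C:7]C(F)(F)F>>C[C@@:8]1(C(=O)C(F)(F)F)[S:3][O:1][C:4](C)=[C:7]1C(F)(F)F`, and the bonds to make are C8-C7 and O1-C4. C8-S3 drops to a single bond, and the triple bond C7-C4 ends as a double bond. S3-O1 is drawn as a single bond on both sides. The step drawn here, read from left to right, is a 1,3-dipolar cycloaddition of a sulfine (a thiocarbonyl oxide) to an alkyne. This sulfine has two forms, and this step starts from the one with the larger group on carbon across from the oxygen; its barrier and reaction energy count from that form alone.

Let us name the two molecules: partner A is `C/[C:8](=[S+:3]\[O-:1])C(=O)C(F)(F)F`, which bears O1, S3 and C8, and partner B is `C[C:4]#[C:7]C(F)(F)F`, which bears C4 and C7. Now we look at what sits on the reacting atoms. C8 carries a methyl group and a trifluoroacetyl group, C4 carries a methyl group, and C7 carries a trifluoromethyl group. The product is a five-membered ring with sulfur and oxygen bonded to each other.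

We have plenty to ask of the path between these two drawings. Does it pass through an intermediate on the way to the ring? In the calculation, the path has a single stage.

Then we come to the saddle point itself. How long are the two new bonds there? The optimised structure has 2.28 Å for C8-C7 and 2.12 Å for O1-C4 at the transition state. The finished ring has C8-C7 measuring 1.52 Å at the product end of the path and O1-C4 measuring 1.35 Å.

For the next question, by bond order is meant the Wiberg bond order in the IAO basis, by charge the IAO charge, at B3LYP-D3(BJ)/def2-SVP. How far has each new bond come? The bond order of C8-C7 at the transition state, 0.30, and that of O1-C4, 0.30, are about the same. C8-C7 has made 31% of its change in bond order at the transition state, and O1-C4 has made 28% of its change in bond order. And the bonds already present on the board? The same structure carries a bond order of 1.28 for C8-S3, a bond order of 2.37 for C7-C4 and a bond order of 1.17 for S3-O1. Where between reactant and product does that put us? The saddle point is early.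

Which partner gives electrons as the two approach? Partner B has given up 0.03 e of charge at the transition state, and partner A has taken up 0.03 e of charge at the transition state. Energies come next, and unless something else is named, barriers are counted from the separated molecules and given in electronic energy, in the gas phase, at PBE0-D3(BJ)/def2-TZVP//B3LYP-D3(BJ)/def2-SVP. On the orbital side, the gap from the HOMO of partner B to the LUMO of partner A at B3LYP-D3(BJ)/def2-SVP, 4.4 eV, is smaller than the gap from the HOMO of partner A to the LUMO of partner B at B3LYP-D3(BJ)/def2-SVP, 7.8 eV.

What does it cost to bend each partner into shape? The electronic distortion energy of partner A at B3LYP-D3(BJ)/def2-SVP in the gas phase, 15.1 kcal/mol, is larger than that of partner B, 13.4 kcal/mol. Against that cost stands an electronic interaction energy of -17.0 kcal/mol between the two distorted partners at the transition state at B3LYP-D3(BJ)/def2-SVP in the gas phase.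

Now we take the climb itself. How high is the barrier? The calculation gives a barrier of 19.9 kcal/mol in electronic energy above the separated molecules at PBE0-D3(BJ)/def2-TZVP//B3LYP-D3(BJ)/def2-SVP in the gas phase. And where does the step end? It ends with a -53.2 kcal/mol reaction energy in electronic energy between the separate, relaxed molecules of the two sides at PBE0-D3(BJ)/def2-TZVP//B3LYP-D3(BJ)/def2-SVP in the gas phase.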